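`CC[C:5](=[O:6])/[CH:1]=[C:3](/C)[O:4][C:9](=O)C1CC1`

How does the group on C9 change the barrier of this acyl shift, and what changes with it from member to member?

Let us begin with the drawn structures, before any energy comes in. Take the cyclopropyl member, `CC[C:5](=[O:6])/[CH:1]=[C:3](/C)[O:4][C:9](=O)C1CC1`. C9 is the carbon of an ester carbonyl, and it is bonded to O4 and to the group that varies. O4 sits on C3, which also bears a methyl group. C3 is double-bonded to C1, and C1 carries a single hydrogen and is joined to C5. C5 carries an ethyl group and is double-bonded to O6, a ketone oxygen. O4 and O6 thus stand at the two ends of one chain, running through C3, C1 and C5.

The step carries the acyl group from O4 to O6: `CC[C:5](=[O:6])/[CH:1]=[C:3](/C)[O:4][C:9](=O)C1CC1>>CC/[C:5]([O:6][C:9](=O)C1CC1)=[CH:1]/[C:3](C)=[O:4]`. Reading across the arrow, O6-C9 forms and O4-C9 breaks. C5-C1 rises to a double bond and C3-O4 rises to a double bond, while O6-C5 drops to a single bond and C1-C3 drops to a single bond. All five members make these same changes.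

What differs sits directly on C9, the atom that travels between the two oxygens. You can sort the groups by what is bonded to C9. A ring carbon is bonded to C9 in the cyclopropyl member and in the 2-pyridyl member, `CC[C:5](=[O:6])/[CH:1]=[C:3](/C)[O:4][C:9](=O)c1ccccn1`, where that carbon stands next to the ring nitrogen. A methylene carbon is bonded to C9 in the methoxymethyl member, `CC[C:5](=[O:6])/[CH:1]=[C:3](/C)[O:4][C:9](=O)COC`, and in the cyanomethyl member, `CC[C:5](=[O:6])/[CH:1]=[C:3](/C)[O:4][C:9](=O)CC#N`. That methylene carries the methoxy oxygen in the one and the cyano group in the other. In the trifluoromethyl member, `CC[C:5](=[O:6])/[CH:1]=[C:3](/C)[O:4][C:9](=O)C(F)(F)F`, the carbon on C9 carries three fluorine atoms.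

What might one say from these drawings alone? The forecaster reasoned that the group would tune the barrier through how electrophilic it made C9. A strongly withdrawing group should make C9 a better electrophile, so the trifluoromethyl member was expected to have the lowest barrier. The forecaster judged that the cyanomethyl group would come next, with its pull one carbon removed. The mildly withdrawing methoxymethyl group was expected to sit in the middle. The 2-pyridyl ring was expected to stand above these, since its conjugation with the carbonyl should be lost on the way to the transition state. The cyclopropyl group was thought to be the one true donor here, and it should give the highest barrier.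

Now the energies. What follows is electronic energy at ωB97M-V/def2-TZVP on geometries from B3LYP-D3(BJ)/def2-SVP in the gas phase wherever nothing else is named, with each barrier counted from the reactant at its lowest located minimum. The blind forecast that the barriers would rise in the order the trifluoromethyl member, the cyanomethyl member, the methoxymethyl member, the 2-pyridyl member and the cyclopropyl member does not hold: in rising order of the barrier in electronic energy above the reactant at its lowest located minimum at ωB97M-V/def2-TZVP//B3LYP-D3(BJ)/def2-SVP in the gas phase: the trifluoromethyl member, 9.1 kcal/mol; the cyanomethyl member, 11.8 kcal/mol; the 2-pyridyl member, 14.0 kcal/mol; the cyclopropyl member, 15.5 kcal/mol, and the methoxymethyl member, 15.6 kcal/mol, about the same. The series covers a range of 6.5 kcal/mol between the lowest and the highest value of the barrier in electronic energy above the reactant at its lowest located minimum at ωB97M-V/def2-TZVP//B3LYP-D3(BJ)/def2-SVP in the gas phase in the series.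

Look back at the drawing of the step: on both sides of the arrow the acyl group sits on an enol oxygen, with a ketone at the other end of the chain. The reaction energy is the next quantity to ask about. In rising order of the reaction energy in electronic energy between the separate, relaxed molecules of the two sides at ωB97M-V/def2-TZVP//B3LYP-D3(BJ)/def2-SVP in the gas phase: the 2-pyridyl member, 0.2 kcal/mol, and the cyclopropyl member, 0.3 kcal/mol, and the trifluoromethyl member, 0.3 kcal/mol, and the cyanomethyl member, 0.4 kcal/mol, and the methoxymethyl member, 0.5 kcal/mol, about the same.

Let us go on to the transition state itself, with C9 bonded to both O4 and O6. Charges are IAO charges and bond orders are Wiberg bond orders in the IAO basis, at B3LYP-D3(BJ)/def2-SVP. The transition state is central in all five members.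

Start with the charge on the atom that travels. The calculation has C9 with a charge of 0.54 e at the transition state of the cyclopropyl member and C9 with a charge of 0.53 e at the transition state of the 2-pyridyl member. Beside these stand C9 with a charge of 0.52 e at the transition state of the methoxymethyl member and C9 with a charge of 0.50 e at the transition state of the trifluoromethyl member, and then C9 with a charge of 0.55 e at the transition state of the cyanomethyl member.

Now the two bonds to C9, taken member by member. The optimised structures have lengths of 1.72 Å for O6-C9 and 1.72 Å for O4-C9 at the transition state of the cyclopropyl member and lengths of 1.67 Å for O6-C9 and 1.67 Å for O4-C9 at the transition state of the 2-pyridyl member. At the transition state of the cyclopropyl member, O4-C9 and O6-C9 are about equally far along. Next come lengths of 1.71 Å for O6-C9 and 1.72 Å for O4-C9 at the transition state of the methoxymethyl member, and at the transition state of the methoxymethyl member, O6-C9 and O4-C9 are about equally far along. The remaining two members have lengths of 1.63 Å for O6-C9 and 1.63 Å for O4-C9 at the transition state of the trifluoromethyl member and lengths of 1.65 Å for O6-C9 and 1.66 Å for O4-C9 at the transition state of the cyanomethyl member.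

Does the O6-C9 distance at the transition state go along with the barrier?

Among the five members, in every pair that differs in both, the lower barrier in electronic energy above the reactant at its lowest located minimum at ωB97M-V/def2-TZVP//B3LYP-D3(BJ)/def2-SVP in the gas phase goes with the shorter O6-C9 distance at the transition state; in two further pairs the barrier differs though that distance does not.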